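`COC[C:2](=[CH2:5])[CH2:8][O:4][C:6](SC)=[S:1]>>COC[C:2]([CH2:5][S:1][C:6](SC)=[O:4])=[CH2:8]`

`CS[C:6]([O:4][CH2:8][C:2](c1ccc([N+](=O)[O-])cc1)=[CH2:5])=[S:1]>>CS[C:6](=[O:4])[S:1][CH2:5][C:2](c1ccc([N+](=O)[O-])cc1)=[CH2:8]`

The pair shown is made of two reactions of a single class: from left to right as drawn, a [3,3] rearrangement of an O-allylic thiono compound to the S-allylic thiolo compound, drawn as one step each time.

In both the methoxymethyl member and the 4-nitrophenyl member, the same six labelled atoms carry the change: S1, C6, O4, C8, C2 and C5. On the left-hand side of each reaction stands the thiono compound. There C6 has a double bond to S1 and a single bond to O4, and it also bears a methylsulfanyl group. O4 is bonded to the methylene carbon C8, and C8 is joined to C2, which has a double bond to the terminal methylene carbon C5. On the right-hand side stands the thiolo compound. The S1-C5 bond is new there, and the O4-C8 bond is gone. C6-O4 rises to a double bond and S1-C6 drops to a single bond. C8-C2 rises to a double bond and C2-C5 drops to a single bond. The one group changed from member to member is the group on C2: methoxymethyl in the methoxymethyl member, 4-nitrophenyl in the 4-nitrophenyl member. On each side it stands directly on C2, an atom whose bonds change, and C2 is bonded to both C5 and C8. In the methoxymethyl member a methylene carbon links the group to C2, and the methoxy oxygen is bonded to that carbon. In the 4-nitrophenyl member a ring carbon links the group to C2, and the nitro group stands para to that ring carbon.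

A reaction energy is, for both members, the difference between the reactant and the product, each at its lowest located minimum, left-hand side subtracted from right-hand side; neither the kind of energy nor the medium changes: each number is an electronic reaction energy in the gas phase; structures are not part of the comparison: reactants and products are those optimised at B3LYP-D3(BJ)/def2-SVP for both levels; which member has the lower, that is the more negative, reaction energy is said only for differences above 1.0 kcal/mol.

For the reaction energy at B3LYP/def2-SVP the calculation returns -14.9 kcal/mol for the methoxymethyl member and -9.7 kcal/mol for the 4-nitrophenyl member; the methoxymethyl member's reaction energy is the lower of the two, by 5.2 kcal/mol.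

The reaction energies at B3LYP-D3(BJ)/def2-SVP are -12.9 kcal/mol (the methoxymethyl member) and -13.2 kcal/mol (the 4-nitrophenyl member); the two differ by 0.3 kcal/mol: too close to call.

The difference, the 4-nitrophenyl member's reaction energy less the methoxymethyl member's, is itself a reaction energy: that of a formal exchange, the 4-nitrophenyl member's reaction run forwards and the methoxymethyl member's run backwards.

From B3LYP/def2-SVP to B3LYP-D3(BJ)/def2-SVP, +2.0 kcal/mol is the shift of the methoxymethyl member's reaction energy and -3.5 kcal/mol that of the 4-nitrophenyl member's; that takes the difference from +5.2 kcal/mol to -0.3 kcal/mol: a change of 5.5 kcal/mol.

For this class the count runs over 143 pairs, which draw on 121 reactions: the median sizes are 1.0 kcal/mol for the shift of a reaction energy and 1.1 kcal/mol for the change of a difference; in eight pairs out of ten the change stays at 2.0 kcal/mol or less; of 73 pairs with a lower member at B3LYP/def2-SVP, that member is still the lower at B3LYP-D3(BJ)/def2-SVP in 40, the other one in 3, and the call is too close in 30; that count includes this pair.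

Looking ahead to the next pair of this class, carry the difference at B3LYP/def2-SVP over unchanged; eight times out of ten the difference at B3LYP-D3(BJ)/def2-SVP lies within 2.0 kcal/mol of that; in 40 of the 73 ranked pairs the lower member stays the same; single reaction energies are shifted no more than differences in this class: 1.0 kcal/mol against 1.1 kcal/mol in the median; what is measured is the change of level, not the error of either level.

For this pair the rule is off by 5.5 kcal/mol, a miss outside the 2.0 kcal/mol that covers eight pairs in ten; the methoxymethyl member lies lower at B3LYP/def2-SVP, while at B3LYP-D3(BJ)/def2-SVP no lower member can be named.

How often such an estimate holds was counted on some computed cases of the class; for further cases it may hold less often.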